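What sits on the reacting atoms as drawn? The step is written as `Fc1cc(F)cc(-c2cccc[n:4]2)c1.[CH2:2]1[O:8][O:3]1>>Fc1cc(F)cc(-c2cccc[n+:4]2[O-:8])c1.[CH2:2]=[O:3]`. N4 is a ring nitrogen, and the carbon next to it carries an aryl ring with two fluorine atoms. O8 shares a three-membered ring with O3 and C2, and C2 is a methylene carbon. The N4-O8 bond forms, O8-O3 breaks, O8-C2 breaks, and O3-C2 rises to a double bond. As drawn, from left to right, this step is an oxidation of a pyridine at nitrogen to its N-oxide by a dioxirane.

What might one expect from these structures alone? The forecaster reasoned that a weak oxygen-oxygen bond in the ring and a strong carbonyl in the product should make the dioxirane a ready oxygen donor. The forecaster expected the aryl group beside N4 to stand in the way of the approaching ring. The forecaster thought the two fluorine atoms should lower the energy of the nitrogen lone pair. The forecaster expected both effects to raise the barrier somewhat. The forecaster reasoned that the energy balance should rest on trading the ring and its weak bond for a carbon-oxygen double bond and a dative nitrogen-oxygen bond. The forecaster expected the N-oxide from this pyridine to be somewhat less stabilised than an unsubstituted one.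

How high is the barrier, then? Any figure needs its convention before it means anything: energies are given in electronic energy at ωB97M-V/def2-TZVP//B3LYP-D3(BJ)/def2-SVP in the gas phase and a barrier is counted from the separated molecules, unless something else is named. The saddle point comes with a barrier of 21.7 kcal/mol above the separated molecules, in electronic energy at ωB97M-V/def2-TZVP//B3LYP-D3(BJ)/def2-SVP in the gas phase. The blind forecast of 13.0 kcal/mol for the barrier in electronic energy above the separated molecules at ωB97M-V/def2-TZVP//B3LYP-D3(BJ)/def2-SVP in the gas phase turned out 8.7 kcal/mol too low.

Where does the count begin? The partners also form a complex, and the calculation arrives at a barrier of 26.5 kcal/mol above the complex of the two partners, in electronic energy at ωB97M-V/def2-TZVP//B3LYP-D3(BJ)/def2-SVP in the gas phase. How far apart do the two starting points lie at the level that gave the geometries? Counted from the complex of the two partners the barrier in electronic energy at B3LYP-D3(BJ)/def2-SVP in the gas phase is 6.4 kcal/mol higher than counted from the separated molecules. Keep basis-set superposition in mind: with a double-zeta basis, partners that sit close use each other's basis functions, so the complex and the saddle point both come out a few kcal/mol too low relative to the separated molecules.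

Does the figure stay put when the method changes and the structures stay? With the saddle point and the minima on both sides kept as optimised at B3LYP-D3(BJ)/def2-SVP, the barrier in electronic energy above the separated molecules in the gas phase comes to 10.7 kcal/mol at B3LYP-D3(BJ)/def2-SVP, 15.2 kcal/mol at B3LYP/6-31G(d), 11.6 kcal/mol at B3LYP-D3(BJ)/def2-TZVP, 19.8 kcal/mol at ωB97X-D/def2-SVP and 21.7 kcal/mol at ωB97M-V/def2-TZVP. Set against the level of the geometries, in electronic energy in the gas phase, the change from B3LYP-D3(BJ)/def2-SVP to B3LYP/6-31G(d)//B3LYP-D3(BJ)/def2-SVP raises the barrier, counted from the separated molecules, by 4.5 kcal/mol. The next comparison concerns the basis: in electronic energy in the gas phase, the change from B3LYP-D3(BJ)/def2-SVP to B3LYP-D3(BJ)/def2-TZVP//B3LYP-D3(BJ)/def2-SVP moves the barrier, counted from the separated molecules, by 0.9 kcal/mol: the two values count as about the same. The third concerns the functional: in electronic energy in the gas phase, the change from B3LYP-D3(BJ)/def2-SVP to ωB97X-D/def2-SVP//B3LYP-D3(BJ)/def2-SVP raises the barrier, counted from the separated molecules, by 9.1 kcal/mol.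

What does a surrounding continuum do to the barrier? Two solvents and two models answer that. Beginning with one solvent, at B3LYP-D3(BJ)/def2-SVP, in electronic energy, a conductor-like polarizable continuum model of toluene in place of the gas phase lowers the barrier, counted from the separated molecules, by 4.2 kcal/mol. With the other model of that solvent, at B3LYP-D3(BJ)/def2-SVP, in electronic energy, the SMD (solvation model based on density) continuum model of toluene in place of the gas phase lowers the barrier, counted from the separated molecules, by 2.7 kcal/mol. For the second solvent, at B3LYP-D3(BJ)/def2-SVP, in electronic energy, a conductor-like polarizable continuum model of acetonitrile in place of the gas phase lowers the barrier, counted from the separated molecules, by 8.4 kcal/mol. The other model again gives its own figure: at B3LYP-D3(BJ)/def2-SVP, in electronic energy, the SMD (solvation model based on density) continuum model of acetonitrile in place of the gas phase lowers the barrier, counted from the separated molecules, by 5.8 kcal/mol.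

Where does the step lead? The geometry level has a reaction energy of -31.8 kcal/mol between the minima at the two ends of the path, in electronic energy at B3LYP-D3(BJ)/def2-SVP in the gas phase. The path has a reaction energy of -25.3 kcal/mol between the minima at the two ends of the path, in electronic energy at ωB97M-V/def2-TZVP//B3LYP-D3(BJ)/def2-SVP in the gas phase. The separated products have a reaction energy of -24.7 kcal/mol between the separate, relaxed molecules of the two sides, in electronic energy at ωB97M-V/def2-TZVP//B3LYP-D3(BJ)/def2-SVP in the gas phase. Turning to the balance of the whole step, the blind forecast of -62.0 kcal/mol for the reaction energy in electronic energy between the separate, relaxed molecules of the two sides at ωB97M-V/def2-TZVP//B3LYP-D3(BJ)/def2-SVP in the gas phase turned out 37.3 kcal/mol too low.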